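`C[C:2](=[O:8])[N:5](C)[Si:7](C)(C)c1ccoc1>>C/[C:2]([O:8][Si:7](C)(C)c1ccoc1)=[N:5]\C`

`CC(=O)OC[Si:7](C)(C)[N:5](C)[C:2](C)=[O:8]>>CC(=O)OC[Si:7](C)(C)[O:8]/[C:2](C)=[N:5]/C`

Read from left to right, both reactions drawn here are of one class: each is a 1,3-shift of a silyl group from nitrogen to oxygen.

What stays the same in the 3-furyl member and the acetoxymethyl member is the working end of the molecule. Each starts as an acetamide whose nitrogen, N5, carries a methyl group and a silicon, Si7, and Si7 carries two methyl groups of its own. The carbonyl carbon C2 holds a methyl group and a double bond to the oxygen O8. In both reactions the same bonds are made and broken: Si7-O8 forms and Si7-N5 breaks. Within the amide unit, C2-O8 drops to a single bond and N5-C2 rises to a double bond.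

The one group that changes is the fourth substituent on Si7, and it stands directly on that atom, which gains one bond and loses another. In the 3-furyl member this group is a five-membered furan ring with one oxygen in the ring. It is bonded to Si7 through a ring carbon that is not next to the ring oxygen. In the acetoxymethyl member a methylene carbon stands on Si7, and that carbon bears the oxygen of an acetate ester. The bonds of the ester stay as drawn. Each product is an open-chain imidate: the silyl group with its own substituent sits on O8, and N5 is left with its methyl group and no silicon.

The numbers compared are electronic energies in the gas phase; either member's barrier starts from the reactant at its lowest located minimum; a gap is called only where it is larger than 1.0 kcal/mol; one set of geometries, from B3LYP-D3(BJ)/def2-SVP, serves both levels. The 3-furyl member's barrier stands at 17.0 kcal/mol and the acetoxymethyl member's at 15.7 kcal/mol at M06-2X/def2-TZVP; the acetoxymethyl member's is the lower by 1.3 kcal/mol. The 3-furyl member comes to a barrier of 15.7 kcal/mol at ωB97M-V/def2-TZVP, the acetoxymethyl member to one of 13.4 kcal/mol; the acetoxymethyl member's is the lower by 2.3 kcal/mol. Set against M06-2X/def2-TZVP, ωB97M-V/def2-TZVP moves the 3-furyl member's barrier by -1.3 kcal/mol and the acetoxymethyl member's by -2.3 kcal/mol; the acetoxymethyl member's barrier less the 3-furyl member's makes a gap of -1.3 kcal/mol before the change and of -2.3 kcal/mol after, a move of 1.0 kcal/mol. For the 244 pairs counted in this class, which 171 reactions make up, the same change of level moves a barrier by 1.3 kcal/mol in the median and a pair's gap by 0.3 kcal/mol, sizes without sign; eight of ten gaps move by 0.7 kcal/mol or less; of the 154 pairs whose gap is called at M06-2X/def2-TZVP, the order at ωB97M-V/def2-TZVP is the same in 135, the reverse in none and too close to call in 19; this pair is among those counted. Should a further pair of this class come up, what the gap is at M06-2X/def2-TZVP serves as the estimate at ωB97M-V/def2-TZVP, and eight of ten stay within 0.7 kcal/mol of that; against a gap's 0.3 kcal/mol, a barrier's own median move is 1.3 kcal/mol: twice as much or more; none of these numbers says how accurate either level is. This pair's own move of the gap, 1.0 kcal/mol, lies beyond the 0.7 kcal/mol that covers eight cases of ten; the pair's order holds: the acetoxymethyl member has the lower barrier at M06-2X/def2-TZVP and at ωB97M-V/def2-TZVP.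

How often such an estimate holds was counted on some computed cases of the class; for further cases it may hold less often.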